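The reactant is an open chain: an acetate ester sits on one end of a vinyl double bond, an ether oxygen on the other end, and that oxygen carries a crotyl group with its own double bond.

`CC(=O)O/[CH:4]=[CH:1]/[O:5][CH2:3]/[CH:8]=[CH:2]/C>>CC(=O)O[C@@H:4]([C@@H:2](C)[CH:8]=[CH2:3])[CH:1]=[O:5]`

Going to the aldehyde product, C4-C2 forms and O5-C3 breaks, and the reacting atoms make a ring of six atoms, a boat, at the transition state.

Bond by bond, the Wiberg order (IAO basis, at B3LYP-D3(BJ)/def2-SVP) at the reactant end of the path, then at the transition state, then at the product end: C4-C2 0.00, 0.24, 0.96; O5-C3 0.93, 0.34, 0.00; C1-O5 1.09, 1.45, 1.94; C3-C8 1.02, 1.45, 1.98; C4-C1 1.77, 1.45, 0.96; C8-C2 1.91, 1.50, 1.01.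

O5-C3 is the link between the ether oxygen and the methylene carbon of the crotyl group, while C4-C2 joins the carbon bearing the acetate to the carbon bearing the methyl group. In the calculation, among the bonds that form or break the one furthest along at the transition state is O5-C3, which breaks, at 64% of its change in bond order; the one least far along is C4-C2, which forms, at 25%.

Over the bonds that form or break (C4-C2 and O5-C3), and not over those that only change their order, the synchronicity at the transition state comes to 0.56; at 1 all of them would have gone through the same share of their change in bond order.

Again reactant end, transition state, product end of the path: the labelled atoms' IAO charges, at B3LYP-D3(BJ)/def2-SVP, in e: C4 -0.06, -0.02, 0.04; C1 0.04, 0.13, 0.27; O5 -0.32, -0.43, -0.37; C3 -0.04, -0.14, -0.29; C8 -0.16, -0.17, -0.13; C2 -0.11, -0.05, -0.10.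

O5 is the ether oxygen that ends as the aldehyde oxygen, and C3 is the methylene carbon next to it that ends as the terminal carbon of the vinyl group. On these atoms the computed charges show that the two largest shifts toward negative charge among the labelled atoms on the way to the transition state are O5's and C3's: 0.11 e and 0.10 e.

About half of the shift in charge on the labelled atoms is done by the transition state.

Reactant end of the path, transition state, product end: in that order, the sum of the Wiberg orders of the changing bonds that end at one atom: O5 (O5-C3 and C1-O5): 2.02, 1.79, 1.94, the transition state's the lowest of the three; C3 (O5-C3 and C3-C8): 1.95, 1.79, 1.98, the transition state's the lowest of the three.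

For this rearrangement of the acetoxy vinyl crotyl ether the calculation gives a barrier of 33.3 kcal/mol in electronic energy above the reactant at its lowest located minimum at ωB97M-V/def2-TZVP//B3LYP-D3(BJ)/def2-SVP in the gas phase.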